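In the azide `CC[N:1]=[N+:9]=[N-:8]`, an ethyl group sits on N1, one end of the nitrogen chain N1, N9, N8. N9, in the middle, carries the formal positive charge, while N8, at the other end, carries the formal negative charge and bears no substituent. The alkyne `COC(=O)CC[C:2]#[CH:6]` has a terminal triple bond between C2 and C6. C6 bears one hydrogen. C2 bears a methylene group, which leads through a second methylene group to the carbonyl carbon of a methyl ester. Each end of the azide meets one carbon of the triple bond: N1-C2 forms between the ethyl-bearing nitrogen and the substituted alkyne carbon, and N8-C6 forms between the unsubstituted nitrogen and the terminal alkyne carbon. Two bonds form and none breaks. The product `CC[n:1]1[n:9][n:8][cH:6][c:2]1CCC(=O)OC` holds a new five-membered ring of three nitrogens and two carbons, in which N1 bears the ethyl group, the neighbouring C2 bears the chain ending in the ester group, and C6 bears its hydrogen.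

The numbers of 52 reactions of our own computing, each, as drawn, a 1,3-dipolar cycloaddition of an azide to an alkyne, stand together on a card (a summary in numbers, counted over reactions of one class) of this reaction's class; without exception they pair an azide with a terminal alkyne; for each the path counted is the one that bonds the substituted carbon of the alkyne to the substituted nitrogen of the azide. Among the card's reactions the group on the azide's nitrogen and the group on the methylene carbon beside a terminal triple bond change; that is all in which they differ as drawn. Energies are electronic energies at ωB97M-V/def2-TZVP//B3LYP-D3(BJ)/def2-SVP in the gas phase; a barrier counts from the separated molecules. From 16.4 kcal/mol to 19.3 kcal/mol run the middle eight tenths of the card's barriers; the median of all is 18.0 kcal/mol. Tried on its own members, each left out in turn, the median of the others misses the calculated barrier by 1.1 kcal/mol on the mean; 88% of these estimates lie within two kcal/mol. The other members' median gives this reaction 18.0 kcal/mol. 19.2 kcal/mol is the barrier from this reaction's own calculation. Held against the range that eight in ten of the card's barriers fill, this barrier lies at its upper edge, within 0.1 kcal/mol of that end. At 1.2 kcal/mol too low, the estimate's miss is about as large as the card's mean error of 1.1 kcal/mol. At the saddle point, N1-C2 measures 2.20 Å to 2.25 Å in eight of ten of the card's reactions, 2.23 Å by the card's estimate and 2.22 Å in the calculation; N8-C6 measures 2.10 Å to 2.16 Å in eight of ten of the card's reactions, 2.12 Å by the card's estimate and 2.13 Å in the calculation. N1-C2 is the longer of the two forming bonds in the card's estimate and in the calculation alike.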